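What could a forecaster see here, and what not? It had no energy, no length and no charge from any calculation. It had the drawn structures and the bonds that change: `CC(C)/[CH:6]=[S+:2]/[O-:9].Fc1cccc([C:8]#[CH:7])c1>>CC(C)[C@@H:6]1[S:2][O:9][CH:7]=[C:8]1c1cccc(F)c1`.

What can be read off that drawing? On the left, C6 carries the isopropyl group and a double bond to S2, and S2 carries O9. S2 bears a formal positive charge and O9 a formal negative one. In the second reactant, a triple bond joins C8 to C7; C8 bears the fluorinated aryl ring and C7 bears hydrogen. C6-C8 forms and O9-C7 forms, so a ring closes, and the product ring holds C6, S2, O9, C7 and C8. C6-S2 drops to a single bond, and C8-C7 ends as a double bond.

The step drawn here, read from left to right, is a 1,3-dipolar cycloaddition of a sulfine (a thiocarbonyl oxide) to an alkyne.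

Partner A is `CC(C)/[CH:6]=[S+:2]/[O-:9]`, which bears S2, C6 and O9, and partner B is `[CH:7]#[C:8]c1cccc(F)c1`, which bears C7 and C8.

What could be argued from this alone? The forecaster reasoned, probably mistakenly, that C6 was the nucleophilic end of the dipole, which in a sulfine is usually taken to be the oxygen. It judged O9 a hard terminus and a weak partner for bonding to carbon. The forecaster thought that the aryl ring made C8 the better site for attack by a carbon nucleophile, which is probably mistaken, as such a ring usually directs that attack to the terminal carbon, here C7. The forecaster concluded that C6-C8 should be substantially more developed than O9-C7, so that C6-C8 would be the shorter of the two forming distances. On the height of the climb, the forecaster reasoned that the stiff pi system of the alkyne would resist addition, and it judged sulfines to be moderate dipoles. The forecaster assumed that the meta fluorine would lower the electron density of the alkyne only slightly. The forecaster reasoned from these points to a figure for the barrier. The forecaster judged the transition state central because one bond would be advanced, the other lagging and the pi systems partly broken.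

Now the calculation, and a plain question to begin with: does anything stand between the two sides of the arrow? The path has a single stage.

What does a finished bond measure, to give the later distances a scale? In the finished ring the calculation places C6-C8 at 1.52 Å at the product end of the path and O9-C7 at 1.35 Å.

How far apart are these atoms at the saddle point, where the reacting atoms form a ring of five? The optimised structure has C6-C8 at 2.38 Å at the transition state. The forecast of 2.20 Å for C6-C8 is 0.18 Å shorter than the calculated value.

And the oxygen end of the dipole? For that contact there is O9-C7 at 1.95 Å. The forecast of 2.55 Å for O9-C7 is 0.60 Å longer than the calculated value.

Energies need a convention before they mean anything: energies are given in electronic energy at ωB97M-V/def2-TZVP//B3LYP-D3(BJ)/def2-SVP in the gas phase, unless something else is named, and a barrier is counted from the separated molecules. What does the whole step deliver? From one side of the arrow to the other the calculation arrives at a reaction energy in electronic energy between the separate, relaxed molecules of the two sides at ωB97M-V/def2-TZVP//B3LYP-D3(BJ)/def2-SVP in the gas phase that comes to -52.9 kcal/mol.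

What has to be paid to reach the saddle point, and what comes back from the contact between the partners? The 11.6 kcal/mol of electronic energy to distort partner A, the 9.8 kcal/mol of electronic energy to distort partner B and the electronic interaction energy of -12.0 kcal/mol between them add up to the barrier of 9.4 kcal/mol in electronic energy above the separated molecules at B3LYP-D3(BJ)/def2-SVP in the gas phase.

Does a continuum around the molecules move that figure? Going from the gas phase to the SMD (solvation model based on density) continuum model of toluene at B3LYP-D3(BJ)/def2-SVP, in electronic energy, raises the barrier, counted from the separated molecules, by 2.2 kcal/mol. Going from the gas phase to the SMD (solvation model based on density) continuum model of acetonitrile at B3LYP-D3(BJ)/def2-SVP, in electronic energy, raises the barrier, counted from the separated molecules, by 3.2 kcal/mol.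

Does the figure depend on the functional and the basis? The barrier in electronic energy above the separated molecules in the gas phase, always with the saddle point and the minima on both sides as optimised at B3LYP-D3(BJ)/def2-SVP, comes to 9.4 kcal/mol at B3LYP-D3(BJ)/def2-SVP, 9.7 kcal/mol at B3LYP-D3(BJ)/6-31G(d), 8.7 kcal/mol at PBE0-D3(BJ)/def2-SVP, 17.3 kcal/mol at ωB97X-D/6-311+G(d,p) and 20.7 kcal/mol at ωB97M-V/def2-TZVP. The blind forecast of 24.0 kcal/mol for the barrier in electronic energy above the separated molecules at ωB97M-V/def2-TZVP//B3LYP-D3(BJ)/def2-SVP in the gas phase lies 3.3 kcal/mol over the calculated value.

Which pair of frontier orbitals lies nearer in energy? The gap from the HOMO of partner B to the LUMO of partner A at B3LYP-D3(BJ)/def2-SVP, 4.8 eV, is smaller than the gap from the HOMO of partner A to the LUMO of partner B at B3LYP-D3(BJ)/def2-SVP, 5.3 eV.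

Before charges and bond orders can be compared, their meaning has to be fixed: the charges are IAO charges and the bond orders are of Wiberg's kind, in the IAO basis, at B3LYP-D3(BJ)/def2-SVP. Does charge cross between the partners by the saddle point? Partner A has given up 0.03 e of charge at the transition state, and partner B has taken up 0.03 e of charge at the transition state.

What is left of the bonds inside the partners at that point? The calculation has a bond order of 1.38 for C6-S2 at the transition state, a bond order of 2.41 for C8-C7 and a bond order of 1.10 for S2-O9.

And the new bonds? The bond order of C6-C8 at the transition state, 0.27, is smaller than that of O9-C7, 0.40. C6-C8 has covered 27% of the way to its product bond order at the transition state, and O9-C7 has covered 35% of the way to its product bond order. The forecast that C6-C8 would be the shorter and more developed of the two forming bonds does not hold. The pair comes with a synchronicity of 0.86 at the transition state. The two forming bonds have made 31% of their change in bond order on average at the transition state.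

One question remains, the look of the saddle point as a whole. The blind forecast that the transition state would be central does not hold: the saddle point is early.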